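`COc1ccc([C:8](=[CH2:5])[CH2:9][O:1][C:7](C)=[S:2])cc1`

A para-methoxyphenyl group sits on C8 and a methyl group on C7 in the step drawn as `COc1ccc([C:8](=[CH2:5])[CH2:9][O:1][C:7](C)=[S:2])cc1>>COc1ccc([C:8]([CH2:5][S:2][C:7](C)=[O:1])=[CH2:9])cc1`. The step drawn here, read from left to right, is a [3,3] rearrangement of an O-allylic thiono compound to the S-allylic thiolo compound, drawn as one step. In the reactant, C8 has a double bond to C5, a methylene end, and a single bond to C9, a methylene carbon that is also bound to O1. O1 links C9 to C7, and C7 carries a double bond to the sulfur atom S2. The atoms S2, C7, O1, C9, C8 and C5 make up an open chain of six, with S2 at one end and C5 at the other. Each of the two carbons C5 and C9 bears two hydrogens, and C8 bears none. The product is a thiolo compound: an acetyl group stands on sulfur, and that sulfur links the acetyl carbon C7 to the methylene carbon C5. O1 is a carbonyl oxygen here, bound to C7 alone, and C9 is the methylene end of the product. The new bond is S2-C5, which joins the two ends of the chain, and the bond that is gone is O1-C9. Within the acetyl part, C7-O1 rises to a double bond and S2-C7 drops to a single bond. On the carbon side, C9-C8 rises to a double bond and C8-C5 drops to a single bond. A reaction energy is the difference between the reactant and the product, each at its lowest located minimum; both levels are run on one set of geometries, from B3LYP-D3(BJ)/def2-SVP; electronic energies in the gas phase are used throughout. This step's reaction energy reads -12.6 kcal/mol at M06-2X/def2-TZVP and -14.1 kcal/mol at ωB97M-V/def2-TZVP: a shift of -1.5 kcal/mol. Over 344 counted steps of this class, shifts run from -1.8 kcal/mol to -1.1 kcal/mol in eight cases of ten, with a median of -1.4 kcal/mol; this step is among those counted and lies inside that span. On a further step of the class, take 1.4 kcal/mol off the value at M06-2X/def2-TZVP, and the result estimates that step's reaction energy at ωB97M-V/def2-TZVP, usually to within 0.4 kcal/mol (how far that span reaches from its median); what the margin covers is the shift's spread among the counted steps, not the error of either level. Worked on this step, -12.6 kcal/mol less 1.4 kcal/mol makes -14.0 kcal/mol; the value computed at ωB97M-V/def2-TZVP is -14.1 kcal/mol; the difference, 0.1 kcal/mol, is inside the margin.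

How often such an estimate holds was counted on some computed cases of the class; for further cases it may hold less often.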